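The forecaster's first thought on seeing the structures: which ends should meet? The step as drawn is `CCC(=O)[N-:1][N+:6](C)=[CH2:5].COC(=O)[CH:3]=[CH2:2]>>CCC(=O)[N:1]1[N:6](C)[CH2:5][C@H:3](C(=O)OC)[CH2:2]1`. The step drawn here, read from left to right, is a 1,3-dipolar cycloaddition of an azomethine imine to an alkene. Partner A is `[CH2:5]=[N+:6](C)[N-:1]C(=O)CC`, which bears N1, C5 and N6, and partner B is `[CH2:2]=[CH:3]C(=O)OC`, which bears C2 and C3.

Reading the drawing, N1 carries the negative charge and the propanoyl group. N6 carries the positive charge and a methyl group, and it is double-bonded to C5, a methylene end. On partner B, C3 bears the ester group and C2 is the plain methylene end. C5-C3 forms and N1-C2 forms. C5-N6 drops to a single bond and C3-C2 drops to a single bond. The product is a five-membered ring holding two neighbouring nitrogens.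

The forecaster reasoned that the ester group should make C2 the more electrophilic carbon of the alkene. It reasoned that N1 should remain the more nucleophilic end of the dipole. The forecaster expected N1-C2 to be formed to a greater extent than C5-C3 at the transition state. It thought C3 would be a poor nucleophile with the ester group on it, so that this bond would lag. The forecaster judged the dipole reactive and partner B well matched to it, and it reasoned its barrier from that pairing. The forecaster expected a strongly exothermic reaction, with enough bond formation at the transition state to call it central.

Now the calculation. The path has a single stage. The first thing to ask of the saddle point is how far apart the reacting ends still stand. The optimised structure has N1-C2 at 2.12 Å at the transition state. The forecast of 2.12 Å for N1-C2 is exactly the calculated value and counts as a hit. The second new bond appears with C5-C3 at 2.42 Å. The forecast of 2.38 Å for C5-C3 is 0.04 Å shorter than the calculated value and counts as a hit. For scale, the product holds C5-C3 at 1.56 Å at the product end of the path and N1-C2 at 1.47 Å.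

How far have the bonds come in electronic terms? The bond orders are of Wiberg's kind, in the IAO basis and the charges are IAO charges, at B3LYP-D3(BJ)/def2-SVP. The saddle point carries a bond order of 0.24 for C5-C3 at the transition state and a bond order of 0.36 for N1-C2. The two bonds drawn double in the reactants stand at a bond order of 1.48 for C5-N6 and a bond order of 1.52 for C3-C2. C5-C3 has made 24% of its change in bond order, and N1-C2 has made 33% of its change in bond order. The two forming bonds have made 29% of their change in bond order on average. The blind forecast that the transition state would be central does not hold: this is an early transition state.

Does charge move between the two molecules on the way there? For the frontier orbitals, the gap from the HOMO of partner B to the LUMO of partner A at B3LYP-D3(BJ)/def2-SVP, 5.9 eV, is larger than the gap from the HOMO of partner A to the LUMO of partner B at B3LYP-D3(BJ)/def2-SVP, 4.6 eV. At the saddle point, partner A has given up 0.12 e of charge at the transition state and partner B has taken up 0.12 e of charge at the transition state. The nitrogen N1 carries a charge of -0.38 e on N1 at the reactant end of the path, and then a charge of -0.29 e on N1 at the transition state.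

Next comes the energy, starting with the price of getting both molecules into that shape. Energies are given in electronic energy at ωB97M-V/def2-TZVP//B3LYP-D3(BJ)/def2-SVP in the gas phase and a barrier is counted from the separated molecules, unless something else is named. The transition state computed for this step is the exo one; the endo one lies lower in energy. The electronic distortion energy of partner B at B3LYP-D3(BJ)/def2-SVP in the gas phase, 5.6 kcal/mol, is smaller than that of partner A, 11.6 kcal/mol. Set against this cost stands an electronic interaction energy of -15.7 kcal/mol between the two distorted partners at the transition state at B3LYP-D3(BJ)/def2-SVP in the gas phase.

What does the whole step pay back once the ring is closed? The calculation arrives at a reaction energy that comes to -48.9 kcal/mol between the separate, relaxed molecules of the two sides, in electronic energy at ωB97M-V/def2-TZVP//B3LYP-D3(BJ)/def2-SVP in the gas phase.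

What remains is the height of the climb itself, and for this step it is a barrier that comes to 6.3 kcal/mol above the separated molecules, in electronic energy at ωB97M-V/def2-TZVP//B3LYP-D3(BJ)/def2-SVP in the gas phase. The blind forecast of 12.0 kcal/mol for the barrier in electronic energy above the separated molecules at ωB97M-V/def2-TZVP//B3LYP-D3(BJ)/def2-SVP in the gas phase lies 5.7 kcal/mol over the calculated value.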